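Which atoms make up the ring in which the bonds change? In `C=C/[CH:3]=[N+:7](/C)[O-:8].NC(=O)[CH:2]=[CH2:4]>>C=C[C@H:3]1[N:7](C)[O:8][C@H:2](C(N)=O)[CH2:4]1` they are C3, N7 and O8 of one molecule and C2 and C4 of the other, five atoms that form a ring at the saddle point.

The step drawn here, read from left to right, is a 1,3-dipolar cycloaddition of a nitrone to an alkene.

What does each molecule bring? The nitrone carries C3, N7 and O8 in a chain: C3 is doubly bonded to N7 and bears a vinyl group and a hydrogen, N7 bears a methyl group and the positive formal charge, and O8 holds the negative one. The alkene has C2, which bears a carbamoyl group and a hydrogen, doubly bonded to C4, a methylene end.

Which bonds change? C3-C4 forms and O8-C2 forms. C3-N7 drops to a single bond, and C4-C2 drops to a single bond.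

What is new in the product? It is a five-membered ring with N7 and O8 neutral and with stereocentres at C3 and C2.

What shape does the saddle point have? It is endo, with the carbamoyl group as the reference group, and that group's carbonyl is s-cis to the reacting C4-C2 double bond.

The two barriers are taken from the separated molecules; one level serves throughout, B3LYP-D3(BJ)/def2-SVP, for geometries and harmonic frequencies too; free energies are for ideal gases at 1 atm each, 298.15 K; in this class two molecules meet at the saddle point. Three terms lead from the electronic barrier to the free energy of activation: zero-point energy, thermal enthalpy, and minus the temperature times the entropy, each as a change. This step has an electronic barrier of 5.6 kcal/mol; in free energy it stands at 20.5 kcal/mol: a correction of +14.9 kcal/mol. +14.0 kcal/mol is the entropy term by itself: where two molecules moved and turned freely, one unit does so at the saddle point, and the rest has become vibration. 318 steps counted for the class: a median correction of +14.6 kcal/mol, four in five between +13.6 kcal/mol and +15.5 kcal/mol; this step's correction lies inside that range. The rule to carry over: electronic barrier plus 14.6 kcal/mol gives the barrier in free energy, within 1.0 kcal/mol for at least four in five counted steps. Tried on this step: 5.6 kcal/mol and 14.6 kcal/mol add up to 20.2 kcal/mol; the calculation gives 20.5 kcal/mol: 0.3 kcal/mol off, inside the margin.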